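Look at the bonds in `C/[N+:9]([O-:6])=[CH:4]/C#N.CN(C)[C:1]#[N:5]>>CN(C)[C:1]1=[N:5][C@@H:4](C#N)[N:9](C)[O:6]1`: C4-N5 and O6-C1 are the two that form. The drawn product has a ring of five atoms: C1, N5, C4, N9 and O6. C4-N9 is drawn double in the reactant, with a positive charge on N9 and a negative charge on O6. In the product C4-N9 drops to a single bond, and neither charge is drawn. N5-C1 is drawn triple in the reactant and double in the ring.

As drawn, from left to right, this step is a 1,3-dipolar cycloaddition of a nitrone to a nitrile.

As someone who plans reactions, I want to know how high the pass between these two molecules is. How high is it in bare electronic energy? Does that height stay put when I move on to the quantities a chemist plans with? Which standard state goes with the number I write in my notebook?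

From here on, the level is ωB97M-V/def2-TZVP//B3LYP-D3(BJ)/def2-SVP in the gas phase and the energies are given in electronic energy, unless something else is named; a barrier is counted from the separated molecules. The bare electronic energy comes first: the two molecules face a barrier of 13.4 kcal/mol in electronic energy above the separated molecules at ωB97M-V/def2-TZVP//B3LYP-D3(BJ)/def2-SVP in the gas phase. Zero-point energy is the next term, and with it the step has a barrier of 14.7 kcal/mol in electronic energy with zero-point energy above the separated molecules at ωB97M-V/def2-TZVP//B3LYP-D3(BJ)/def2-SVP in the gas phase. Enthalpy is the next kind of energy, and here the step has a barrier of 14.1 kcal/mol in enthalpy above the separated molecules at ωB97M-V/def2-TZVP//B3LYP-D3(BJ)/def2-SVP in the gas phase.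

The next quantity is the one a rate constant depends on: the reversible work of taking the starting molecules, in their standard state, up to the saddle point.

In free energy the step has a barrier of 27.2 kcal/mol in free energy (harmonic, 1 atm) above the separated molecules at ωB97M-V/def2-TZVP//B3LYP-D3(BJ)/def2-SVP in the gas phase. Put as a shift, going from electronic energy to free energy (harmonic, 1 atm) at B3LYP-D3(BJ)/def2-SVP in the gas phase raises the barrier, counted from the separated molecules, by 13.8 kcal/mol. Treating the low modes after Grimme, the step has a barrier of 28.0 kcal/mol in free energy (low modes after Grimme, 1 atm) above the separated molecules at ωB97M-V/def2-TZVP//B3LYP-D3(BJ)/def2-SVP in the gas phase. The other standard state, with harmonic modes again, gives a barrier of 25.4 kcal/mol in free energy (harmonic, 1 M) above the separated molecules at ωB97M-V/def2-TZVP//B3LYP-D3(BJ)/def2-SVP in the gas phase. With low modes after Grimme at that standard state, the step has a barrier of 26.1 kcal/mol in free energy (low modes after Grimme, 1 M) above the separated molecules at ωB97M-V/def2-TZVP//B3LYP-D3(BJ)/def2-SVP in the gas phase.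

Where does the step lead once the ring is closed? The step has a reaction energy in electronic energy between the minima at the two ends of the path at ωB97M-V/def2-TZVP//B3LYP-D3(BJ)/def2-SVP in the gas phase that comes to -25.0 kcal/mol. The path also has a reaction energy in electronic energy between the minima at the two ends of the path at B3LYP-D3(BJ)/def2-SVP in the gas phase that comes to -17.8 kcal/mol.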